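An amino group, a carboxamide group and a hydroperoxy group stand on or next to the reacting atoms of this step, drawn as `N[C:2](=O)/[C:6](=[CH:8]/OO)[NH2:1]>>N[C:2](=O)[CH:8](OO)[C-:6]=[NH2+:1]`. By its class are meant the steps of two public data sets, computed anew, that share its pattern of bonds formed, broken and changed in order between the same elements.

The reactant is an alkene with its carbon-carbon double bond between C6 and C8, and all three groups stand on that double bond. C6 bears the amino nitrogen N1 and the carbonyl carbon C2 of the carboxamide group, and it carries no hydrogen. C8 bears one hydrogen and the hydroperoxy group, attached through oxygen. N1 bears two hydrogens. C2 bears the carbonyl oxygen and the amide nitrogen, two unlabelled atoms whose bonds to C2 stay as drawn on both sides of the arrow. With the amino group on one alkene carbon the reactant is an enamine, and with the hydroperoxy group on the other it is also a vinyl hydroperoxide.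

The step moves the carboxamide group from one alkene carbon to the other. C2-C6 breaks and C2-C8 forms. C6-C8 drops to a single bond, and C6-N1 rises to a double bond. No hydrogen changes its atom in this step, and the oxygen-oxygen bond of the hydroperoxy group stays intact. At the saddle point C2, C6 and C8 form a three-membered ring of reacting atoms, and C6-N1 lies outside that ring. New in the product is the bond from C2 to C8: C8 is now a saturated carbon bearing hydrogen, the hydroperoxy group, the carboxamide group and C6. C6 has two neighbours, C8 and N1, and is drawn with a formal negative charge; N1, with its two hydrogens, is drawn with a formal positive charge.

Gas phase, electronic energies, barriers from the minimum at the reactant end of the path; the geometries come from B3LYP-D3(BJ)/def2-SVP. This step's barrier is 55.7 kcal/mol at M06-2X/def2-TZVP and 55.3 kcal/mol at ωB97M-V/def2-TZVP: it moves by -0.4 kcal/mol. For that change the class's median is -0.3 kcal/mol over 116 steps computed alike; eight of ten lie between -1.1 kcal/mol and +0.6 kcal/mol; this step lies inside that span. The class's median move, -0.3 kcal/mol, is small: what counts on a next step of this class computed alike is the allowance: the barrier at M06-2X/def2-TZVP with the median added came within 0.9 kcal/mol of the barrier at ωB97M-V/def2-TZVP in eight of ten or more of these steps. On this step itself 55.7 kcal/mol with the median added gives 55.4 kcal/mol, 0.1 kcal/mol from the 55.3 kcal/mol at ωB97M-V/def2-TZVP: within that allowance; taken as it is, the barrier at M06-2X/def2-TZVP misses that at ωB97M-V/def2-TZVP by 0.4 kcal/mol; this step is one of the 116 steps counted.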